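The ring in which the bonds change has five atoms at the transition state of `[CH:4]#[N+:9][O-:5].CO/[CH:2]=[CH:3]/C=O>>CO[C@H:2]1[O:5][N:9]=[CH:4][C@@H:3]1C=O`: C4, N9 and O5 from one molecule, C2 and C3 from the other. On the left stands a nitrile oxide, `[CH:4]#[N+:9][O-:5]`: C4 carries one hydrogen and a triple bond to N9, N9 bears the formal plus charge and O5 the formal minus charge. Beside it stands `CO/[CH:2]=[CH:3]/C=O`, an alkene with a methoxy group on C2 and a formyl group on C3. The right side is `CO[C@H:2]1[O:5][N:9]=[CH:4][C@@H:3]1C=O`, one molecule made from both, with every atom of the two starting materials still in it.

Which end of the nitrile oxide meets which alkene carbon? The drawn product settles that: its ring runs C2, O5, N9, C4, C3 and back to C2. Two bonds form. C4-C3 joins the carbon end of the nitrile oxide to the alkene carbon that carries the formyl group. O5-C2 joins the oxygen end to the alkene carbon that carries the methoxy group. Across the old double bond, C3-C2 drops to a single bond. At the other end of the ring, C4-N9 drops to a double bond, and the formal charges on N9 and O5 are gone from the drawing. N9-O5 is drawn as a single bond on both sides. The methoxy group stays on C2 and the formyl group stays on C3, and these two carbons are now ring neighbours. C4 keeps its hydrogen. Both C2 and C3 are stereocentres in the product as drawn, each carrying one hydrogen. At the transition state the formyl group's C=O is s-trans to the reacting C3-C2 double bond.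

No structure was relaxed in a solvent: each number there rests on single points at the gas-phase geometries and is set against the gas phase; energies are electronic, at B3LYP-D3(BJ)/def2-SVP, the barrier counted from the complex of the two partners; 0.5 kcal/mol or less counts as about the same. The calculation gives a barrier of 14.8 kcal/mol in the gas phase. In the conductor-like model acetonitrile leaves the barrier unchanged to the tenth of a kcal/mol and toluene leaves it unchanged to the tenth of a kcal/mol: both count as about the same as in the gas phase. In SMD acetonitrile lowers the barrier by 0.3 kcal/mol and toluene leaves it unchanged to the tenth of a kcal/mol: both count as about the same as in the gas phase. Which of the two continuum models is used, the conductor-like one or SMD, moves the barrier by no more than 0.5 kcal/mol for either solvent. The charges are IAO charges. The labelled atoms are C4, N9 and O5 of the nitrile oxide and C2 and C3 of the alkene, and at them C4-C3 and O5-C2 form, C3-C2 drops to a single bond, C4-N9 drops to a double bond, and N9-O5 is drawn single on both sides. At the transition state the labelled atoms bear 0.21 e less charge, signs aside, than at the reactant end of the path. Take 100 steps computed alike whose labelled atoms bear over 0.10 e less charge, signs aside, at the transition state: acetonitrile in the conductor-like model lowers the barrier in 31 of them, leaves it about the same in 37 and raises it in 32; this step is among the 37 with about the same barrier; in SMD acetonitrile leaves this step's barrier about the same.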